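The forecaster's first thought was that neither partner should be strongly activated. Its subject was this reaction: `C1N(C[C@H]2[C@H]3C=CC=CN3N=C2)CCN(c2ccc(cc2)[C:7]#[CH:1])C1.c1cc(ccc1F)C[N:5]=[N+:2]=[N-:3]>>c1c(F)ccc(c1)C[n:5]1[cH:1][c:7]([n:3][n:2]1)-c1ccc(cc1)N1CCN(CC1)C[C@@H]1C=NN2C=CC=C[C@H]12`.

In kind, the step is a cycloaddition of an azide to a terminal alkyne that gives the 1,4-triazole. The forecaster was given the structures, the bonds that change, the method and what was asked, but no number. In the drawing, C1 is the terminal alkyne carbon and bears hydrogen, and C7 bears the aryl ring. N5 bears the benzyl group, and N3 is the terminal azide nitrogen. C1-N5 and C7-N3 form, and a ring closes.

What should set the height of the barrier? The forecaster reasoned that the barrier should come mainly from the distortion needed to bend the azide and the alkyne. It expected the azide to lose much of its linearity. The forecaster thought that the benzyl group should act much like a simple alkyl group. It thought that the para fluorine should be too remote to matter. The para amino substituent was expected to do little for a reaction with an unactivated azide. The bicyclic diene and the piperazine portion were expected to be spectators. The forecaster judged that these points were enough to name a figure for the barrier.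

Which forming bond should be the shorter at the saddle point? The forecaster reasoned that C1 should approach closely because of its single hydrogen. It expected the alkyne to bend easily at C1. It thought that C7 should stay further off because of its conjugation with the aryl ring. The forecaster guessed a shorter distance for C1-N5 and a longer one for C7-N3.

What is the barrier? The source of both geometries and energies is the neural network potential OrbMol v2. The potential approximates ωB97M-V with def2-TZVPD. A small network taught on like steps at the potential's target DFT level corrected both geometries and energies. Gas-phase electronic energy is meant, counted from the complex of the two partners. The calculation arrives at a 28.9 kcal/mol barrier. The blind guess of 23.0 kcal/mol for the barrier was 5.9 kcal/mol too low. The barrier counts from one conformer and arrangement of the partners, and a lower one is not ruled out.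

For the whole step, the computed energy change is a reaction energy that comes to -65.9 kcal/mol, from start to end of the path.

What do the bonds look like at the transition state? Charges and Wiberg bond orders come from GFN2-xTB. Between the partners stand a bond order of 0.26 for C1-N5 in the transition structure and a bond order of 0.25 for C7-N3. Inside the alkyne and the azide stand a bond order of 2.53 for C1-C7, a bond order of 1.46 for N5-N2 and a bond order of 2.09 for N2-N3.

What do the distances measure? The ring of the product carries C1-N5 of length 1.35 Å at the path's end and C7-N3 at 1.36 Å at the path's product end.

Now the saddle point again, one distance at a time. For the bond to the terminal carbon, the computed structure has a C1-N5 length of 2.12 Å in the transition structure. The guess of 2.10 Å for C1-N5 proved 0.02 Å too short.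

For the bond to the aryl-bearing carbon, the same structure has C7-N3 measuring 2.20 Å at the saddle point. The forecast of 2.29 Å for C7-N3 came out 0.09 Å too long.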